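Reacting atoms as drawn in `C[CH2:4]C.[H]/[N:5]=[CH:6]/[CH:2]=[C:9]=[NH:1]>>[H]/[N:1]=[C:9](/[CH:2]=[CH:6]\[NH2:5])[CH:4](C)C`: C4 is the central carbon of propane, with two methyl groups and H4 on it, while C9 is the central carbon of a cumulated unit, double-bonded to N1 and to C2.

The steps of one class all share one pattern of changing bonds between the same elements; in this step a carbon-carbon bond forms, a hydrogen-nitrogen bond forms, a carbon-hydrogen bond breaks, a carbon-carbon single bond becomes a double bond, a carbon-carbon double bond becomes a single bond and a carbon-nitrogen double bond becomes a single bond; the members are steps that start from two molecules, taken from a public data set and computed anew.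

In the steps of one class the same bonds change and the same ones share an atom; the members have at most 9 non-hydrogen atoms.

The second molecule is an unbranched chain running N5, C6, C2, C9, N1. N5 carries one hydrogen and is double-bonded to C6, which makes that end an imine. C6 and C2 each carry one hydrogen and are joined by a single bond. N1 carries one hydrogen, and no carbon of the chain has a substituent other than hydrogen. On the propane side, C4-H4 breaks. C4-C9 forms at the cumulated end of the chain, and N5-H4 forms at the imine end. Along the chain, N5-C6 drops to a single bond, C2-C6 rises to a double bond and C9-C2 drops to a single bond. At the saddle point, C4, H4, N5, C6, C2 and C9 form a six-membered ring, with N1 outside it. The product has an isopropyl group on C9 and an amino group on C6, its nitrogen N5 bearing the former H4 and its own hydrogen.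

One level throughout, B3LYP-D3(BJ)/def2-SVP, gas phase, geometries and harmonic frequencies included; in this class two molecules meet at the saddle point; each barrier is taken from the separated molecules.

The zero-point energy is the vibrational energy left at absolute zero; the saddle point's share less the starting point's is added to the electronic barrier.

This step has an electronic barrier of 39.5 kcal/mol; with zero-point energy it stands at 37.7 kcal/mol: a correction of -1.8 kcal/mol.

In the 48 steps counted for this class the median correction is -1.2 kcal/mol, four in five from -2.0 kcal/mol to -0.3 kcal/mol; this step's correction lies inside that range.

A margin of 0.9 kcal/mol around the electronic barrier less 1.2 kcal/mol took in at least four in five of these steps: keep it for a further step.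

For this step the median correction gives 38.3 kcal/mol, the computed barrier 37.7 kcal/mol: a gap of 0.6 kcal/mol, inside the margin. On the same geometries the more reliable ωB97M-V/def2-TZVP gives this step an electronic barrier of 49.5 kcal/mol.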